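Look at `c1cc([C:1]([CH2:2][O:6][CH:8]=[CH2:3])=[CH2:5])ccn1` before you think about any energy. What sits on the reacting atoms? C1 carries the pyridyl ring and is joined to two carbons: the methylene C2, which is bonded to the ether oxygen O6, and the terminal methylene C5, drawn with a double bond to C1. On the other side of O6 stands a vinyl group, C8 and then the terminal C3. C2, C3, C5 and C8 carry nothing but hydrogen. Count along the chain, C5, C1, C2, O6, C8, C3, and you have six atoms.

Now compare with the product `c1cc([C:1](=[CH2:2])[CH2:5][CH2:3][CH:8]=[O:6])ccn1`. C3-C5 forms. O6-C2 breaks. C2-C1 rises to a double bond, and C1-C5 drops to a single bond. C8-O6 rises to a double bond, which gives the aldehyde, and C3-C8 drops to a single bond. In the transition state the reacting atoms make a ring of six atoms in a chair shape.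

What would you say with the structures alone? A forecaster who saw no number expected one stage with no intermediate. The forecaster reasoned that the pyridyl ring on C1 would stabilise the delocalised allyl part through conjugation (probably a mistake, since the ring sits on the middle carbon of that part and is only cross-conjugated), so it expected a barrier somewhat below that of the unsubstituted parent. It reasoned that the oxygen would pull electron density and, on the same premise about the ring, that the allyl part would be stabilised, so it expected O6-C2 to change before C3-C5. The transition state was expected to be central.

Now walk along the path with me. Two conventions are needed for that: the level is B3LYP-D3(BJ)/def2-SVP in the gas phase and the energies are given in electronic energy, unless something else is named; a barrier is counted from the minimum at the reactant end of the path, and bond orders are Wiberg bond orders in the IAO basis.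

Where do the two ends C3 and C5 stand at the start of the stretch, and what is O6-C2 like there? In the calculation, at 2% of the stretch of the path in which the bonds change the electronic energy at B3LYP-D3(BJ)/def2-SVP in the gas phase is 11.2 kcal/mol above the minimum at the reactant end of the path, with C3-C5 at 2.67 Å (bond order 0.05), O6-C2 at 1.47 Å (0.88).

Next, look for the top. How high is it? The computed path passes over a barrier of 24.9 kcal/mol in electronic energy above the minimum at the reactant end of the path at B3LYP-D3(BJ)/def2-SVP in the gas phase. A second level, applied to the same geometries, yields a barrier of 29.0 kcal/mol in electronic energy above the minimum at the reactant end of the path at ωB97M-V/def2-TZVP//B3LYP-D3(BJ)/def2-SVP in the gas phase. As to the height, the blind forecast of 27.0 kcal/mol for the barrier in electronic energy above the minimum at the reactant end of the path at B3LYP-D3(BJ)/def2-SVP in the gas phase was 2.1 kcal/mol too high.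

Where on the stretch is that top? The transition state lies at 41% of the stretch of the path in which the bonds change. On its position, the blind forecast that the transition state would be central holds: judged by how far the bond changes have come, the transition state is central.

Which of the two sigma bonds changes when? For the carbon-oxygen bond, O6-C2 is half changed at 41% of the stretch of the path in which the bonds change. For the carbon-carbon bond, C3-C5 is half changed at 53% of that stretch. Concerning the sequence, the blind forecast that O6-C2 would change before C3-C5 along the path has the numbers leaning in its favour: they put O6-C2 ahead, though not by enough on every measure for a firm call.

Does the path stop anywhere on the way? The forecast that the path would run in one stage holds: the path runs in one stage.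

Finally go to the product end and look at the same two bonds once again, now with the aldehyde in place: at 99% of the stretch of the path in which the bonds change the electronic energy at B3LYP-D3(BJ)/def2-SVP in the gas phase is 5.8 kcal/mol below the minimum at the reactant end of the path, with C3-C5 at 1.62 Å (bond order 0.93), O6-C2 at 2.40 Å (0.04).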